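`C/[CH:6]=[CH:8]/[CH:2]=[CH2:7].C=C[CH:1]=[O:3]`

What does exchanging the methyl group on C6 of the diene for an acetyl group do to the barrier of its ring closure with `C=C[CH:1]=[O:3]`, and what differs at the transition state?

As drawn, the methyl member has the diene `[CH2:7]=[CH:2]/[CH:8]=[CH:6]/C` with a methyl group on C6, and the acetyl member has the diene `[CH2:7]=[CH:2]/[CH:8]=[CH:6]/C(C)=O` with an acetyl group on the same atom. Both dienes react with `C=C[CH:1]=[O:3]`: its carbonyl carbon C1 bonds to C7, the methylene end of the diene, and its oxygen O3 bonds to C6. The changed group stands directly on a reacting atom. C7-C1 and C6-O3 form, and the reacting atoms make a ring of six atoms, endo in both members.

The forecaster reasoned that C1 would be the electron-poor end of the carbonyl partner. It reasoned that a methyl group should push a weak flow of density toward C7. The forecaster expected an acetyl group to pull density out of the diene and leave C7 less nucleophilic. It also expected conjugation to be partly surrendered as C6 pyramidalized. The forecaster judged that these losses would outweigh any stabilization the acetyl group might offer. The forecaster concluded that the methyl member would have the lower barrier, and it guessed a size for the gap.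

The level is ωB97M-V/def2-TZVP//B3LYP-D3(BJ)/def2-SVP in the gas phase and the energies are given in electronic energy, unless something else is named; a barrier is counted from the separated molecules. The blind forecast that the methyl member would have the lower barrier holds: the barrier in electronic energy above the separated molecules at ωB97M-V/def2-TZVP//B3LYP-D3(BJ)/def2-SVP in the gas phase for the acetyl member, 27.7 kcal/mol, is higher than that for the methyl member, 24.6 kcal/mol. As for the size of the gap, the blind forecast of 3.0 kcal/mol for the gap by which the methyl member would lie below the other, both barriers taken in electronic energy above the separated molecules at ωB97M-V/def2-TZVP//B3LYP-D3(BJ)/def2-SVP in the gas phase, came out 0.1 kcal/mol too small, which counts as a hit. Going from the methyl group to the acetyl group on C6, the barrier in electronic energy above the separated molecules at ωB97M-V/def2-TZVP//B3LYP-D3(BJ)/def2-SVP in the gas phase of the acetyl member lies 3.1 kcal/mol above that of the methyl member.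

Now the transition states, one bond at a time. The group stands on C6, and the bond to ask about next is C6-O3. Here, C6-O3 at the transition state of the methyl member, 1.99 Å, is shorter than that bond at the transition state of the acetyl member, 2.03 Å. At the other end of the diene, C7-C1 at the transition state of the acetyl member, 1.99 Å, is shorter than that bond at the transition state of the methyl member, 2.06 Å.

The bond orders are of Wiberg's kind, in the IAO basis, at B3LYP-D3(BJ)/def2-SVP. For the progress of the two new bonds, the mean share of their change in bond order that the two forming bonds have made at the transition state of the methyl member, 43%, and that at the transition state of the acetyl member, 44%, are about the same. On how evenly they change, the synchronicity at the transition state of the methyl member, 0.91, is larger than that at the transition state of the acetyl member, 0.85. The transition state is central in both members. At the end of the step, the reaction energy in electronic energy between the separate, relaxed molecules of the two sides at ωB97M-V/def2-TZVP//B3LYP-D3(BJ)/def2-SVP in the gas phase for the acetyl member, -23.1 kcal/mol, is higher than that for the methyl member, -25.5 kcal/mol.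

Does the C7-C1 distance at the transition state go along with the barrier here?

In this pair the lower barrier in electronic energy above the separated molecules at ωB97M-V/def2-TZVP//B3LYP-D3(BJ)/def2-SVP in the gas phase goes with the longer C7-C1 distance at the transition state.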